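Both reactions start from the same five-membered ring: one carbon, four nitrogens, and a methyl group on one of the nitrogens. I write out the propyl case in full: `CCC[c:9]1[n:2][n:8][n:4](C)[n:5]1>>CCC[C:9]#[N+:5][N-:4]C.[N:2]#[N:8]`. Now I read the labels. The ring runs C9, N2, N8, N4, N5 and back to C9, and the methyl group stands on N4. C9-N2 breaks. N4-N8 breaks. N2 and N8 depart as `N#N`. What stays behind is the open chain `CCC[C:9]#[N+:5][N-:4]C`, with C9, N5 and N4 in a row and the methyl group still on N4. Both reactions do exactly this.

Now the one change. The group on C9 is propyl in `CCC[c:9]1[n:2][n:8][n:4](C)[n:5]1` and 3-cyanophenyl in `C[n:4]1[n:8][n:2][c:9](-c2cccc(C#N)c2)[n:5]1`. That group sits directly on an atom that gives up a bond. I write down what is open. How high is the barrier in each member? What happens at C9-N2, the bond on the carbon with the varied group? What happens at N4-N8, the bond that does not touch C9? Where does each path end?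

I take the barrier now. Energies are given in electronic energy at ωB97M-V/def2-TZVP//B3LYP-D3(BJ)/def2-SVP in the gas phase, unless something else is named, and a barrier is counted from the minimum at the reactant end of the path. In the calculation, from the propyl member to the 3-cyanophenyl member the barrier in electronic energy above the minimum at the reactant end of the path at ωB97M-V/def2-TZVP//B3LYP-D3(BJ)/def2-SVP in the gas phase goes up by 2.2 kcal/mol, from 50.7 kcal/mol to 52.9 kcal/mol.

Next I open up the two saddle points. Bond orders are Wiberg bond orders in the IAO basis and charges are IAO charges, at B3LYP-D3(BJ)/def2-SVP. The optimised structures have 1.81 Å for C9-N2 and 2.13 Å for N4-N8 at the transition state of the propyl member, and 1.83 Å for C9-N2 and 2.18 Å for N4-N8 at the transition state of the 3-cyanophenyl member. Where on the path do they stand? The transition state is late in both members.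

I start with C9-N2, the bond on the carbon that carries the varied group, and with the charges around it. The two members are about the same in the C9-N2 distance, the charge on C9, the charge on N4 and the charge on N2, all at the transition state. I write that down and move on.

Now N4-N8. N4 stands two bonds from C9, through N5. N4-N8 at the transition state of the 3-cyanophenyl member, 2.18 Å, is longer than that bond at the transition state of the propyl member, 2.13 Å. N8 is the other end of that bond, and its charge is still open. The calculation places a charge of -0.06 e on N8 at the transition state of the propyl member, beside a charge of -0.04 e on N8 at the transition state of the 3-cyanophenyl member.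

That leaves the end of the path, with the open chain and the departed nitrogen molecule. The reaction energy in electronic energy between the minima at the two ends of the path at ωB97M-V/def2-TZVP//B3LYP-D3(BJ)/def2-SVP in the gas phase for the propyl member, 25.8 kcal/mol, is lower than that for the 3-cyanophenyl member, 28.7 kcal/mol.

Last, I go back to the barrier of each member, this time from the geometry calculation. I set down a barrier for the propyl member of 43.9 kcal/mol in electronic energy above the minimum at the reactant end of the path at B3LYP-D3(BJ)/def2-SVP in the gas phase. Then I set beside it a barrier for the 3-cyanophenyl member of 44.8 kcal/mol in electronic energy above the minimum at the reactant end of the path at B3LYP-D3(BJ)/def2-SVP in the gas phase.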